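Which bonds have to be made and which broken, by atom label, in `C1C[C:9]([CH:4]=[CH2:2])=[CH:8]C1.c1coc([CH:3]=[S:1])n1>>c1coc([C@@H:3]2[CH2:2][CH:4]=[C:9]3CCC[C@H:8]3[S:1]2)n1`?

As drawn, from left to right, this step is a hetero-Diels-Alder reaction of a diene with a thiocarbonyl compound.

On the product side, C2-C3 and C8-S1 are the new bonds. No bond between two atoms is lost outright: the other changes in the drawing lie in the bond orders. C2-C4 drops to a single bond, C9-C8 drops to a single bond, and C3-S1 drops to a single bond, while C4-C9 rises to a double bond.

The diene `[CH2:2]=[CH:4][C:9]1=[CH:8]CCC1` is a five-membered carbon ring with a double bond between C9 and C8, and C9 carries a vinyl group made of C4 and C2. Its two ends differ as drawn: C2 is a methylene end, whereas C8 is a ring carbon with one hydrogen. The partner `[S:1]=[CH:3]c1ncco1` is a thioaldehyde: C3 carries one hydrogen and an oxazole ring, joined at the ring carbon between oxygen and nitrogen, and it is double-bonded to S1.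

The product `[CH:4]1=[C:9]2CCC[C@H:8]2[S:1][C@H:3](c2ncco2)[CH2:2]1` has a six-membered ring of S1, C3, C2, C4, C9 and C8, fused to the five-membered carbon ring along C9-C8. C3 and C8 are stereocentres as drawn, each with one hydrogen.

A reaction energy is the difference between the separate, relaxed molecules of the two sides; electronic energies in the gas phase are used throughout; the geometries come from B3LYP-D3(BJ)/def2-SVP and stay the same at both levels.

For this step the calculation gives a reaction energy of -27.6 kcal/mol at B3LYP/def2-SVP and of -37.5 kcal/mol at B3LYP-D3(BJ)/def2-SVP: the reaction energy shifts by -9.9 kcal/mol.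

Over 160 counted steps of this class, the same change of level shifts the reaction energy by -11.5 kcal/mol in the median, by -14.2 kcal/mol to -7.9 kcal/mol in eight of ten; this step, one of those counted, lies inside that span.

On a further step of the class, its reaction energy at B3LYP/def2-SVP less 11.5 kcal/mol stands for the one at B3LYP-D3(BJ)/def2-SVP, allowing 3.6 kcal/mol (how far that span reaches from its median); what the margin covers is the shift's spread among the counted steps, not the error of either level.

For this step the rule yields -27.6 kcal/mol less 11.5 kcal/mol, that is -39.1 kcal/mol; the value computed at B3LYP-D3(BJ)/def2-SVP is -37.5 kcal/mol, a gap of 1.6 kcal/mol, inside the margin; taken over unchanged, the value at B3LYP/def2-SVP would lie 9.9 kcal/mol from the one at B3LYP-D3(BJ)/def2-SVP.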